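When the four-membered ring of `COc1cccc([C@@H:6]2[CH:1]=[CH:4][CH2:8]2)c1` opens to a diene, does the E-alkene path or the Z-alkene path have the lower barrier, and by how much?

The answer starts from the drawing. The ring holds four carbons: C6, C1, C4 and C8. C1 and C4 carry the ring's double bond, C8 is a methylene group, and C6 carries one hydrogen and the methoxyphenyl group. The methoxy group and the benzene ring keep all their bonds on both paths. Opening the ring means cutting one ring bond, and the drawn products name it: C6-C8 breaks. C6-C1 rises to a double bond, C4-C8 rises to a double bond, and C1-C4 drops to a single bond. The four former ring carbons end as an open chain, with C8 as the methylene end and C6 bearing the aryl group. C6 is a stereocentre in the reactant and an alkene carbon in both products.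

Both paths have this identical list of bond changes. The fork lies in the name of the new alkene. On the Z-alkene path the reaction is `COc1cccc([C@@H:6]2[CH:1]=[CH:4][CH2:8]2)c1>>COc1cccc(/[CH:6]=[CH:1]\[CH:4]=[CH2:8])c1`, with the aryl group and the vinyl group on the same side of C6-C1. On the E-alkene path it is `COc1cccc([C@@H:6]2[CH:1]=[CH:4][CH2:8]2)c1>>COc1cccc(/[CH:6]=[CH:1]/[CH:4]=[CH2:8])c1`, with these two groups on opposite sides of C6-C1.

Three matters are open. How far has the breaking bond come at each transition state? How high is each barrier? And where along its path does each saddle point stand?

Take the breaking bond. The bond orders are of Wiberg's kind, in the IAO basis, at B3LYP-D3(BJ)/def2-SVP. Following the Z-alkene path from the reactant to its saddle point, C6-C8 has made 46% of its change in bond order at the Z-alkene transition state. Following the E-alkene path to its own saddle point, C6-C8 has made 45% of its change in bond order at the E-alkene transition state.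

Next come the energies. Barriers are counted from the reactant at its lowest located minimum; unless something else is named they are given in electronic energy, in the gas phase, at ωB97M-V/def2-TZVP//B3LYP-D3(BJ)/def2-SVP. Both saddle points can now be placed. From the E-alkene path to the Z-alkene path the barrier in electronic energy above the reactant at its lowest located minimum at ωB97M-V/def2-TZVP//B3LYP-D3(BJ)/def2-SVP in the gas phase goes up by 8.7 kcal/mol, from 31.3 kcal/mol to 40.0 kcal/mol. The E-alkene path is favoured over the Z-alkene path, of the paths computed.

The two products differ in the arrangement about C6-C1, and this raises the matter of how the two sides of each reaction compare. The reaction energy in electronic energy between the separate, relaxed molecules of the two sides at ωB97M-V/def2-TZVP//B3LYP-D3(BJ)/def2-SVP in the gas phase on the E-alkene path, -11.7 kcal/mol, is lower than that on the Z-alkene path, -9.4 kcal/mol.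

Now to what sets the two transition states apart. Has one path cut C6-C8 further at its saddle point? The share of its change in bond order that C6-C8 has made at the E-alkene transition state, 45%, and that at the Z-alkene transition state, 46%, are about the same. And where do the two saddle points stand on their paths? The transition state is central in both paths.

Last comes the same comparison of barriers at the geometry's own level: the barrier in electronic energy above the reactant at its lowest located minimum at B3LYP-D3(BJ)/def2-SVP in the gas phase on the Z-alkene path, 35.9 kcal/mol, is higher than that on the E-alkene path, 27.3 kcal/mol.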